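A: Take `CC[C:8]1=[C:7](OC)[CH2:3][C:6](=O)[O:5][CH2:1]1`. The ring has six atoms. C8 carries an ethyl group and C7 a methoxy group, and these two carbons share the ring's double bond. C7 is also bonded to the methylene C3, and C3 is bonded to the carbonyl carbon C6. The ring oxygen O5 stands between C6 and the second methylene, C1, and C1 is bonded to C8.

B: What does the step do with that ring?

A: The reaction as drawn is `CC[C:8]1=[C:7](OC)[CH2:3][C:6](=O)[O:5][CH2:1]1>>CC[C:8]([C:7](OC)=[CH2:3])=[CH2:1].O=[C:6]=[O:5]`. The step drawn here, read from left to right, is a retro-hetero-Diels-Alder loss of carbon dioxide from a 3,6-dihydro-2-pyranone to a diene.

B: Which bonds does that involve?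

A: C3-C6 breaks and C1-O5 breaks. O5-C6 rises to a double bond. C3-C7 rises to a double bond, C8-C1 rises to a double bond, and C7-C8 drops to a single bond.

B: Where do the atoms end up?

A: C6 and its two oxygens make up carbon dioxide, `O=C=O`. The other four ring atoms make up the chain of the diene `[CH2:1]=[C:8](CC)[C:7](=[CH2:3])OC`, with C1 and C3 as its methylene ends and C7 and C8 as its inner carbons. Neither product has a ring.

B: And the two substituents?

A: The ethyl group stays on C8 and the methoxy group on C7. The methoxy group stands next to C3, one end of a breaking bond, and the ethyl group stands next to C1, one end of the other. Both breaking bonds also end on the atoms of O5-C6.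

B: Then three things are open. How high is the barrier, where on the path does the transition state lie, and do C3-C6 and C1-O5 change together or one after the other?

A: For the energies, energies are given in electronic energy at B3LYP-D3(BJ)/def2-SVP in the gas phase, unless something else is named, and a barrier is counted from the minimum at the reactant end of the path. For the bonds, bond orders are Wiberg bond orders in the IAO basis. On the position, the transition state comes at 46% of the stretch of the path in which the bonds change. Put in terms of the bonds, judged by how far the bond changes have come, the transition state is central.

B: What do the two breaking bonds look like at that transition state?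

A: Look at C3-C6 and C1-O5 in the ring there. 46% into the stretch of the path in which the bonds change, the electronic energy at B3LYP-D3(BJ)/def2-SVP in the gas phase stands at 28.7 kcal/mol above the minimum at the reactant end of the path; C3-C6 is 1.67 Å long (bond order 0.74), C1-O5 is 2.19 Å long (0.28).

B: And the barrier?

A: The step has a barrier in electronic energy above the minimum at the reactant end of the path at B3LYP-D3(BJ)/def2-SVP in the gas phase that comes to 28.7 kcal/mol, and next to it stands a barrier in electronic energy above the minimum at the reactant end of the path at ωB97M-V/def2-TZVP//B3LYP-D3(BJ)/def2-SVP in the gas phase that comes to 33.2 kcal/mol.

B: Now the sequence of the two bonds. Which one moves, and when?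

A: Along the path C1-O5 changes before C3-C6. In the calculation, C1-O5 reaches half of its change at 33% of the stretch of the path in which the bonds change, and C3-C6 reaches half of its change at 66% of that stretch.

B: What is there to see of those two bonds at the far side of the stretch?

A: Look at the same pair of atoms on each side, C3 with C6 and C1 with O5. 96% into the stretch of the path in which the bonds change, the electronic energy at B3LYP-D3(BJ)/def2-SVP in the gas phase stands at 10.0 kcal/mol above the minimum at the reactant end of the path; C3-C6 is 2.32 Å long (bond order 0.11), C1-O5 is 2.64 Å long (0.02). The point at 96% of that stretch is not the path's end: its energy stands 15.0 kcal/mol above the minimum at the product end of the path. The step carries a reaction energy of -5.0 kcal/mol in electronic energy between the minima at the two ends of the path at B3LYP-D3(BJ)/def2-SVP in the gas phase.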